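Notes to self on what the barrier of this one saddle point means. Bonds to make and break in `C[C:3](C)=[O+:9][CH2:8][C@@H:4](C(F)(F)F)[CH:1]=[CH2:2]>>C[C:3](C)([CH2:2]/[CH:1]=[CH:4]\C(F)(F)F)[O+:9]=[CH2:8]`: C3-C2 forms, C8-C4 breaks. O9-C8 rises to a double bond and C4-C1 rises to a double bond. C3-O9 drops to a single bond and C1-C2 drops to a single bond. C3 carries the two methyl groups, C4 the trifluoromethyl group, and O9 holds the positive charge on both sides. At the saddle point the reacting atoms form a ring of six atoms, a chair.

The step drawn here, read from left to right, is a gas-phase 2-oxonia-Cope rearrangement of an isolated homoallyl oxocarbenium ion.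

Open questions: how high is the saddle point above the reactant, and how far does that number move with the kind of energy, with the level, with the medium?

Convention: unless something else is named, an energy here is an electronic energy at ωB97M-V/def2-TZVP on geometries from B3LYP-D3(BJ)/def2-SVP in the gas phase, and a barrier is counted from the reactant at its lowest located minimum. The starting number: the calculation gives a barrier of 20.6 kcal/mol in electronic energy above the reactant at its lowest located minimum at ωB97M-V/def2-TZVP//B3LYP-D3(BJ)/def2-SVP in the gas phase.

Now the kinds of energy, one at a time. Zero-point energy is the vibrational energy that every molecule retains even at absolute zero. With that term included, the step shows a barrier of 21.7 kcal/mol in electronic energy with zero-point energy above the reactant at its lowest located minimum at ωB97M-V/def2-TZVP//B3LYP-D3(BJ)/def2-SVP in the gas phase. Next, the step has a barrier of 20.4 kcal/mol in enthalpy above the reactant at its lowest located minimum at ωB97M-V/def2-TZVP//B3LYP-D3(BJ)/def2-SVP in the gas phase. As a shift, going from electronic energy to enthalpy at B3LYP-D3(BJ)/def2-SVP in the gas phase moves the barrier, counted from the reactant at its lowest located minimum, by 0.2 kcal/mol, which counts as about the same.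

Free energy comes next, harmonic treatment to begin with: the saddle point stands at a barrier of 23.9 kcal/mol in free energy (harmonic, 1 atm) above the reactant at its lowest located minimum at ωB97M-V/def2-TZVP//B3LYP-D3(BJ)/def2-SVP in the gas phase. Seen as a shift, going from electronic energy to free energy (harmonic, 1 atm) at B3LYP-D3(BJ)/def2-SVP in the gas phase raises the barrier, counted from the reactant at its lowest located minimum, by 3.3 kcal/mol. Then the low modes: the calculation has a barrier of 23.3 kcal/mol in free energy (low modes after Grimme, 1 atm) above the reactant at its lowest located minimum at ωB97M-V/def2-TZVP//B3LYP-D3(BJ)/def2-SVP in the gas phase. Written the same way, going from electronic energy to free energy (low modes after Grimme, 1 atm) at B3LYP-D3(BJ)/def2-SVP in the gas phase raises the barrier, counted from the reactant at its lowest located minimum, by 2.7 kcal/mol. Then the standard state: the harmonic route ends at a barrier of 23.9 kcal/mol in free energy (harmonic, 1 M) above the reactant at its lowest located minimum at ωB97M-V/def2-TZVP//B3LYP-D3(BJ)/def2-SVP in the gas phase. The low-mode route ends at a barrier of 23.3 kcal/mol in free energy (low modes after Grimme, 1 M) above the reactant at its lowest located minimum at ωB97M-V/def2-TZVP//B3LYP-D3(BJ)/def2-SVP in the gas phase.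

Back to bare electronic energy, for the level of theory. Keeping the structures of the saddle point and of the minima on both sides as B3LYP-D3(BJ)/def2-SVP gave them, the barrier in electronic energy above the reactant at its lowest located minimum in the gas phase is 19.7 kcal/mol at B3LYP-D3(BJ)/def2-SVP, 20.4 kcal/mol at ωB97X-D/def2-SVP, 20.8 kcal/mol at ωB97X-D/def2-TZVP and 20.6 kcal/mol at ωB97M-V/def2-TZVP. Against the geometry's own level, going from B3LYP-D3(BJ)/def2-SVP to ωB97X-D/def2-SVP//B3LYP-D3(BJ)/def2-SVP, in electronic energy in the gas phase, moves the barrier, counted from the reactant at its lowest located minimum, by 0.7 kcal/mol, which counts as about the same. In the same comparison, going from B3LYP-D3(BJ)/def2-SVP to ωB97X-D/def2-TZVP//B3LYP-D3(BJ)/def2-SVP, in electronic energy in the gas phase, raises the barrier, counted from the reactant at its lowest located minimum, by 1.1 kcal/mol.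

The medium comes last, with two solvents and two continuum models each. For one solvent, going from the gas phase to a conductor-like polarizable continuum model of acetonitrile at B3LYP-D3(BJ)/def2-SVP, in electronic energy, lowers the barrier, counted from the reactant at its lowest located minimum, by 1.4 kcal/mol, and going from the gas phase to the SMD (solvation model based on density) continuum model of acetonitrile at B3LYP-D3(BJ)/def2-SVP, in electronic energy, lowers the barrier, counted from the reactant at its lowest located minimum, by 2.1 kcal/mol. For the other, going from the gas phase to a conductor-like polarizable continuum model of toluene at B3LYP-D3(BJ)/def2-SVP, in electronic energy, moves the barrier, counted from the reactant at its lowest located minimum, by 0.8 kcal/mol, which counts as about the same, and going from the gas phase to the SMD (solvation model based on density) continuum model of toluene at B3LYP-D3(BJ)/def2-SVP, in electronic energy, moves the barrier, counted from the reactant at its lowest located minimum, by 1.0 kcal/mol, which counts as about the same.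

Where does the step lead? It ends with a 15.3 kcal/mol reaction energy in electronic energy between the minima at the two ends of the path at B3LYP-D3(BJ)/def2-SVP in the gas phase. It also has a 16.0 kcal/mol reaction energy in electronic energy between the minima at the two ends of the path at ωB97M-V/def2-TZVP//B3LYP-D3(BJ)/def2-SVP in the gas phase.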